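Question: for the hydrogen shift `CN(C)[C@@H:4]1C[CH:6]=[CH:7][CH:8]=[CH:5]1>>CN(C)[C:4]1=[CH:5][CH:8]=[CH:7][CH2:6]C1`, how high is the barrier at each level applied to it, and how do the values differ from that of the level at which the geometries were found?

Answer. The reactant `CN(C)[C@H:4]1[CH:5]=[CH:8][CH:7]=[CH:6]C1` is a six-membered carbon ring with two conjugated double bonds. C4 is a saturated ring carbon that carries the dimethylamino group and the hydrogen H4. On one side C4 is bonded to C5, which begins the chain of four unsaturated carbons C5, C8, C7 and C6. On the other side a ring methylene group links C4 to C6. In the product `CN(C)[C:4]1=[CH:5][CH:8]=[CH:7][CH2:6]C1` the former H4 sits on C6, and C4, still bearing the dimethylamino group, is part of the unsaturated chain.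

Reading the two drawings against each other gives the list of changes. H4-C4 breaks and H4-C6 forms. C4-C5 rises to a double bond, and C5-C8 drops to a single bond. C8-C7 rises to a double bond, and C7-C6 drops to a single bond. The hydrogen thus passes from one end of a chain of five carbons to the other, and the double bonds move along by one position. The amino nitrogen, which stood on a saturated carbon, ends on a doubly bonded one.

The saddle point and the minima on both sides were optimised at B3LYP-D3(BJ)/def2-SVP; every other level is a single point on those geometries. What does this transfer cost, and what does it release? For what comes next, energies are given in electronic energy at B3LYP-D3(BJ)/def2-SVP in the gas phase, unless something else is named, and a barrier is counted from the reactant at its lowest located minimum. The geometry's own level yields a barrier of 37.8 kcal/mol in electronic energy above the reactant at its lowest located minimum at B3LYP-D3(BJ)/def2-SVP in the gas phase. Across the step it finds a reaction energy of -8.7 kcal/mol in electronic energy between the separate, relaxed molecules of the two sides at B3LYP-D3(BJ)/def2-SVP in the gas phase.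

What does the dispersion term contribute? With that term left out, the single points give a barrier of 37.8 kcal/mol in electronic energy above the reactant at its lowest located minimum at B3LYP/def2-SVP//B3LYP-D3(BJ)/def2-SVP in the gas phase. Stated directly, at B3LYP-D3(BJ)/def2-SVP, in electronic energy, the D3(BJ) dispersion term moves the barrier, counted from the reactant at its lowest located minimum, by 0.0 kcal/mol, which counts as about the same. For the two sides of the step, this level has a reaction energy of -10.1 kcal/mol in electronic energy between the separate, relaxed molecules of the two sides at B3LYP/def2-SVP//B3LYP-D3(BJ)/def2-SVP in the gas phase.

What does the remaining level say? Its single points return a barrier of 36.1 kcal/mol in electronic energy above the reactant at its lowest located minimum at PBE0-D3(BJ)/def2-SVP//B3LYP-D3(BJ)/def2-SVP in the gas phase, and beside it stands a reaction energy of -9.5 kcal/mol in electronic energy between the separate, relaxed molecules of the two sides at PBE0-D3(BJ)/def2-SVP//B3LYP-D3(BJ)/def2-SVP in the gas phase. As for the shift, going from B3LYP-D3(BJ)/def2-SVP to PBE0-D3(BJ)/def2-SVP//B3LYP-D3(BJ)/def2-SVP, in electronic energy in the gas phase, lowers the barrier, counted from the reactant at its lowest located minimum, by 1.7 kcal/mol.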